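Question: in the step `COC(=O)[C@@:11]12[CH:10]=[CH:6][C@@H:1]([C:2](=O)[O:4]1)[CH:9]=[C:3]2C>>COC(=O)[c:11]1[cH:10][cH:6][cH:1][cH:9][c:3]1C.O=[C:2]=[O:4]`, which bonds change between the labelled atoms, and what barrier does the step have?

In the reactant `COC(=O)[C@:11]12[CH:10]=[CH:6][C@H:1]([CH:9]=[C:3]1C)[C:2](=O)[O:4]2` the bridgehead C11 bears a methyl ester group and the ring oxygen O4, and its neighbour C3 bears a methyl group; the other bridgehead, C1, bears one hydrogen and the carbonyl carbon C2. As drawn, from left to right, this step is a retro-Diels-Alder loss of carbon dioxide from the bicyclic adduct of a 2-pyrone and an alkyne.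

The bridgeheads C1 and C11 are linked by three bridges of two atoms each: C2 and O4 form the lactone bridge, C6 and C10 carry one carbon-carbon double bond, and C9 and C3 carry the other. Two bonds break, C1-C2 and C11-O4, and they are the bonds that tie the lactone bridge to the bridgeheads. That bridge leaves as carbon dioxide, `O=[C:2]=[O:4]`, and O4-C2 rises to a double bond. In the six-membered carbon ring, C1-C6, C1-C9, C10-C11 and C11-C3 gain double-bond character. The new benzene ring of `COC(=O)[c:11]1[cH:10][cH:6][cH:1][cH:9][c:3]1C` carries hydrogen on C1, the ester group on C11 and the methyl group on C3.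

Electronic energies in the gas phase, barriers from the reactant at its lowest located minimum; both levels on geometries from B3LYP-D3(BJ)/def2-SVP. At B3LYP-D3(BJ)/def2-SVP this step's barrier is 14.9 kcal/mol, at ωB97M-V/def2-TZVP 20.7 kcal/mol: a move by +5.8 kcal/mol. Over 357 steps of the class, computed alike, that change has a median of +4.8 kcal/mol; its middle eight tenths run from +4.3 kcal/mol to +5.3 kcal/mol: this step lies over the upper end of that span. The barrier at ωB97M-V/def2-TZVP of a next step computed alike is estimated by its barrier at B3LYP-D3(BJ)/def2-SVP with the class's median added, give or take 0.5 kcal/mol: it held in eight of ten or more of these steps. With nothing added this step's barrier at B3LYP-D3(BJ)/def2-SVP lies 5.8 kcal/mol from the one at ωB97M-V/def2-TZVP; the class's median brings it to 19.7 kcal/mol, which is 1.0 kcal/mol off: outside the allowance. This step belongs to the 357 steps counted.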